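Drawn as `N#CC[N:5]=[N+:7]=[N-:1].C[C:3](C1CC1)=[CH2:9]>>C[C@:3]1(C2CC2)[N:1]=[N:7][N:5](CC#N)[CH2:9]1`, the azide carries a cyanomethyl group on N5, and the alkene carries a methyl group and a cyclopropyl group on C3. The other alkene carbon, C9, is a methylene end with two hydrogens. As drawn, from left to right, this step is a 1,3-dipolar cycloaddition of an azide to an alkene. The azide is a chain of three nitrogens, N5, N7 and N1, with the formal positive charge on N7 and the formal negative charge on N1. Its substituted end, N5, is the atom that meets C9, and N5-C9 forms. At the opposite end of the chain, N1-C3 forms in the same step. C9-C3 drops to a single bond, and N5-N7 drops to a single bond. The product is an uncharged five-membered ring of C3, N1, N7, N5 and C9, with a double bond between N1 and N7. In this ring, N5 carries three single bonds: to N7, to C9 and to its cyanomethyl group. C3 is a stereocentre, bonded to the methyl group, the cyclopropyl group, N1 and C9. Each barrier stands above the separated molecules; all barriers rest on electronic energies from B3LYP-D3(BJ)/def2-SVP; the geometries are those optimised in the gas phase, and a solvent model enters by single-point energies on them. From a conductor-like polarizable continuum model of acetonitrile to the SMD (solvation model based on density) continuum model of acetonitrile this step's barrier goes from 14.0 kcal/mol to 12.7 kcal/mol: a change of -1.3 kcal/mol. Taking the 647 counted steps of the class together, the shift of the barrier has -1.4 kcal/mol as its median and -1.7 kcal/mol to -1.0 kcal/mol as the span of eight in ten; this step belongs to those counted and lies within that span. As for a further step of this class, its barrier in the conductor-like model of acetonitrile less 1.4 kcal/mol stands for the one in the SMD model of acetonitrile, in most cases within 0.4 kcal/mol, the farthest that the span runs from its median; the margin takes up the spread of the shift: how near a continuum model comes to a real solvent is another matter. On the present step 14.0 kcal/mol less 1.4 kcal/mol comes out at 12.6 kcal/mol; computed in the SMD model of acetonitrile, the barrier is 12.7 kcal/mol; the gap, 0.1 kcal/mol, lies inside the margin; the barrier in the conductor-like model of acetonitrile, left as it is, lies 1.3 kcal/mol from the value computed in the SMD model of acetonitrile.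

How often such an estimate holds was counted on some computed cases of the class; for further cases it may hold less often.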